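Take the drawing as it stands: `CC(C)(C)[S@@:4](=[O:8])[S:7][CH2:6]c1ccccc1F>>CC(C)(C)[S:4][OH:8].Fc1ccccc1[CH:6]=[S:7]`. On the left, S4 carries a tert-butyl group and the oxygen O8, and it is bonded to S7. S7 is bonded to C6, a benzylic carbon that carries H6 and an aromatic ring, with a fluorine on the ring carbon next to the one bonded to C6. On the right, you find the former H6 on O8 in a sulfenic acid, with the tert-butyl group still on S4, and a double bond between C6 and S7.

So which bonds have to change? H6-C6 and S7-S4 break, and H6-O8 forms. C6-S7 rises to a double bond, and S4-O8 drops to a single bond.

As drawn, from left to right, this step is a syn elimination of a thiosulfinate over five centres, giving a thiocarbonyl compound and a sulfenic acid.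

What would you predict from the structures alone? The forecaster reasoned that S7-S4 was a weak bond and cheap to stretch. S7-S4 should therefore run ahead of H6-C6 at the transition state. The forecaster expected the hydrogen to be only moderately displaced from C6 there, while S7-S4 should already be stretched a long way. The forecaster also thought that the weak sulfur-sulfur bond and the benzylic position should ease the climb a little.

Now go to the transition state, where the reacting atoms H6, C6, S7, S4 and O8 form a ring of five atoms. How long are the three bonds there? The optimised structure has 1.23 Å for H6-O8 and 1.37 Å for H6-C6 and 2.54 Å for S7-S4 at the transition state. Compare the carbon end of the hydrogen's journey, where the path sets out with H6-C6 at 1.10 Å at the reactant end of the path. The blind forecast of 1.32 Å for H6-C6 at the transition state proved 0.05 Å too short, which counts as a hit. Now the sulfur-sulfur bond, which starts as S7-S4 at 2.24 Å at the reactant end of the path. The blind forecast of 2.70 Å for S7-S4 at the transition state proved 0.16 Å too long.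

How far has each bond come? For that question, the bond orders are of Wiberg's kind, in the IAO basis and the charges are IAO charges, at B3LYP-D3(BJ)/def2-SVP. H6-C6 has made 55% of its change in bond order at the transition state, and S7-S4 has made 46% of its change in bond order. The bond order of H6-C6 at the transition state, 0.43, and that of S7-S4, 0.45, are about the same. The blind forecast that S7-S4 would be further along than H6-C6 at the transition state has the numbers leaning against it: the changes in bond order put H6-C6 ahead, though the lead is not wide enough on every measure for a firm call.

And the hydrogen, caught between C6 and O8? Along the path H6-C6 and H6-O8 change together, and H6-C6 and H6-O8 are about equally far along at the transition state. The saddle point has a single imaginary frequency of 1350i cm-1. What moves in that mode? Of the stretching of the three forming and breaking bonds in the imaginary mode, H6-C6 makes up 52%, and of the stretching of the three forming and breaking bonds in the imaginary mode, S7-S4 makes up 0%.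

Where between reactant and product are you standing? This is a central transition state, and on average the three forming and breaking bonds stand at 51% of their change in bond order at the transition state.

How high is the climb? Note the convention: unless something else is named, an energy here is an electronic energy at ωB97M-V/def2-TZVP on geometries from B3LYP-D3(BJ)/def2-SVP in the gas phase and a barrier is counted from the reactant at its lowest located minimum. The calculation gives a 24.8 kcal/mol barrier above the reactant at its lowest located minimum, in electronic energy at ωB97M-V/def2-TZVP//B3LYP-D3(BJ)/def2-SVP in the gas phase. The blind forecast of 28.0 kcal/mol for the barrier in electronic energy above the reactant at its lowest located minimum at ωB97M-V/def2-TZVP//B3LYP-D3(BJ)/def2-SVP in the gas phase proved 3.2 kcal/mol too high.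

And where does the step end? The two products come out with a reaction energy of 19.0 kcal/mol between the separate, relaxed molecules of the two sides, in electronic energy at ωB97M-V/def2-TZVP//B3LYP-D3(BJ)/def2-SVP in the gas phase.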